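Let us stand at the reactant end of the path and take stock of what is on the board. The reaction as drawn is `c1cc[n:3]cc1.CC(C)[S@@+:4](C)[CH3:9]>>c1cc[n+:3]([CH3:9])cc1.CC(C)[S:4]C`. On the left stand two partners. One is `c1cc[n:3]cc1`, a six-membered ring with the nitrogen N3 as one of its ring atoms and no formal charge anywhere. The other is `CC(C)[S+:4](C)[CH3:9]`, and here S4 bears the formal positive charge and three carbon groups: an isopropyl group, a methyl group and the methyl group C9, the one that carries a label. Now we read the right-hand side. There N3 bears the formal positive charge and holds C9 as a new substituent on the ring. S4 is neutral and keeps the isopropyl group and the other methyl group.

The step drawn here, read from left to right, is a bimolecular transfer of an alkyl group from an onium salt to an azine.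

We can name the changes from the drawing alone. N3-C9 forms. C9-S4 breaks. The formal positive charge goes from S4 to N3. We keep our eyes on three atoms: N3, C9 and S4.

Before we put any energy on the board, we fix what the values mean. Barriers are counted from the complex of the two partners; the geometries were optimised in that medium too; unless something else is named they are given in electronic energy, in a conductor-like polarizable continuum model of acetonitrile, at B3LYP-D3(BJ)/ma-def2-SVP (with p functions on hydrogen). And by bond order is meant the Wiberg bond order in the IAO basis, by charge the IAO charge.

What lengths and bond orders belong to N3-C9 and C9-S4 at our opening point on the path? At 5% of the stretch of the path in which the bonds change the electronic energy at B3LYP-D3(BJ)/ma-def2-SVP (with p functions on hydrogen) in a conductor-like polarizable continuum model of acetonitrile is 7.0 kcal/mol above the complex of the two partners, with N3-C9 at 2.46 Å (bond order 0.06), C9-S4 at 1.90 Å (0.91). We note those values under the drawing, one pair for N3-C9 and one pair for C9-S4.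

Now the path as a whole. The path runs in one stage. Where does the transition state lie? The transition state comes at 46% of the stretch of the path in which the bonds change. Judged by how far the bond changes have come, the transition state is central.

How high is the barrier that C9 has to cross on its way from S4 to N3? The calculation finds a barrier in electronic energy above the complex of the two partners at B3LYP-D3(BJ)/ma-def2-SVP (with p functions on hydrogen) in a conductor-like polarizable continuum model of acetonitrile that comes to 19.2 kcal/mol. Beside it we write a barrier in electronic energy above the complex of the two partners at ωB97M-V/def2-TZVP//B3LYP-D3(BJ)/ma-def2-SVP (with p functions on hydrogen) in a conductor-like polarizable continuum model of acetonitrile that comes to 25.2 kcal/mol.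

What do N3-C9 and C9-S4 look like at the top of that barrier? At 46% of the stretch of the path in which the bonds change the electronic energy at B3LYP-D3(BJ)/ma-def2-SVP (with p functions on hydrogen) in a conductor-like polarizable continuum model of acetonitrile is 19.2 kcal/mol above the complex of the two partners, with N3-C9 at 2.08 Å (bond order 0.37), C9-S4 at 2.31 Å (0.51).

The point at 46% of that stretch is not the path's end: its energy stands 32.3 kcal/mol above the minimum at the product end of the path. The calculation gives a reaction energy in electronic energy between the minima at the two ends of the path at B3LYP-D3(BJ)/ma-def2-SVP (with p functions on hydrogen) in a conductor-like polarizable continuum model of acetonitrile that comes to -13.1 kcal/mol.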